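`O=CC[N:3]1CCCC1.C#C[CH2:7][Br:8]`

Start with the two partners as drawn. The amine partner is built on a saturated five-membered ring. Its nitrogen, N3, carries a methylene group, and that methylene bears an aldehyde group. In the other partner, C7 is a methylene carbon. It carries Br8 and an alkyne with a terminal hydrogen.

The reaction as drawn is `O=CC[N:3]1CCCC1.C#C[CH2:7][Br:8]>>C#C[CH2:7][N+:3]1(CC=O)CCCC1.[Br-:8]`. As drawn, from left to right, this step is a Menshutkin reaction (an amine with an alkyl halide).

Which bonds change? N3-C7 forms and C7-Br8 breaks. N3 ends up with a formal positive charge, and Br8 leaves as bromide.

The forecaster judged N3 a good nucleophile. The forecaster reasoned that the aldehyde group would weaken the lone pair of N3 through one methylene. It reasoned that the triple bond next to C7 would ease the attack on that carbon. The forecaster thought bromide a good leaving group. The forecaster inferred the height of the barrier from these features. The forecaster pictured one continuous substitution with no intermediate, and it expected a path in one stage. The forecaster argued that charge separation would grow mainly as C7-Br8 lengthened, so it expected C7-Br8 to change before N3-C7. The forecaster expected a central transition state for a step that turns neutrals into an ion pair.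

Now follow the path from the reactant end. Unless something else is named, an energy here is an electronic energy at B3LYP-D3(BJ)/ma-def2-SVP (with p functions on hydrogen) in a conductor-like polarizable continuum model of acetonitrile, and a barrier is counted from the complex of the two partners; the geometries were optimised in that medium too. The bond orders are of Wiberg's kind, in the IAO basis and the charges are IAO charges.

The two bonds to watch are N3-C7 and C7-Br8. 39% into the stretch of the path in which the bonds change, the electronic energy at B3LYP-D3(BJ)/ma-def2-SVP (with p functions on hydrogen) in a conductor-like polarizable continuum model of acetonitrile stands at 6.7 kcal/mol above the complex of the two partners; N3-C7 is 2.33 Å long (bond order 0.26), C7-Br8 is 2.45 Å long (0.49).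

Where does the transition state lie? The transition state lies at 39% of the stretch of the path in which the bonds change. The blind forecast that the transition state would be central does not hold: judged by how far the bond changes have come, the transition state is early.

How high is the climb to it? The calculation gives a 6.7 kcal/mol barrier in electronic energy above the complex of the two partners at B3LYP-D3(BJ)/ma-def2-SVP (with p functions on hydrogen) in a conductor-like polarizable continuum model of acetonitrile. Beside it stands a 13.3 kcal/mol barrier in electronic energy above the complex of the two partners at ωB97M-V/def2-TZVP//B3LYP-D3(BJ)/ma-def2-SVP (with p functions on hydrogen) in a conductor-like polarizable continuum model of acetonitrile. For the height of that climb, the blind forecast of 17.0 kcal/mol for the barrier in electronic energy above the complex of the two partners at B3LYP-D3(BJ)/ma-def2-SVP (with p functions on hydrogen) in a conductor-like polarizable continuum model of acetonitrile lies 10.3 kcal/mol over the calculated value.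

What of the two bond changes along the stretch? N3-C7 is half changed at 59% of the stretch of the path in which the bonds change, and C7-Br8 is half changed at 41% of that stretch. The sequence of the two changes: the blind forecast that C7-Br8 would change before N3-C7 along the path has the numbers leaning in its favour: they put C7-Br8 ahead, though not by enough on every measure for a firm call.

The forecast that the path would run in one stage holds: the path runs in one stage.

The atoms to watch next are N3, C7 and Br8. 99% into the stretch of the path in which the bonds change, the electronic energy at B3LYP-D3(BJ)/ma-def2-SVP (with p functions on hydrogen) in a conductor-like polarizable continuum model of acetonitrile stands at 14.1 kcal/mol below the complex of the two partners; N3-C7 is 1.65 Å long (bond order 0.84), C7-Br8 is 3.00 Å long (0.04).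

At 99% of that stretch the path is not yet at its end: the energy there lies 9.4 kcal/mol above the minimum at the product end of the path. The step has a -23.5 kcal/mol reaction energy in electronic energy between the minima at the two ends of the path at B3LYP-D3(BJ)/ma-def2-SVP (with p functions on hydrogen) in a conductor-like polarizable continuum model of acetonitrile.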